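`C=C/[CH:9]=[CH:5]\[CH:3]=[CH:1]/[CH2:8]C(F)(F)F>>C=C[CH2:9]/[CH:5]=[CH:3]\[CH:1]=[CH:8]\C(F)(F)F`

`C=C/[CH:9]=[CH:5]\[CH:3]=[CH:1]/[CH2:8]CO>>C=C[CH2:9]/[CH:5]=[CH:3]\[CH:1]=[CH:8]\CO`

Read from left to right, both reactions drawn here are of one class: each is a [1,5]-sigmatropic hydrogen shift.

Same in both members: the carbon chain from the vinyl end through C9, C5, C3 and C1 to C8, and the reacting hydrogen H8 on C8. Each reactant is an open chain. The vinyl group sits on C9, C5-C9 and C1-C3 are double bonds, C3-C5 is a single bond, and C8 is a saturated carbon carrying H8, one other hydrogen and the varied group. The bond changes are the same for both: H8-C9 forms and H8-C8 breaks. C5-C9 drops to a single bond, and so does C1-C3. C3-C5 rises to a double bond, and so does C8-C1. The one group that differs is the one on C8: a trifluoromethyl group in the trifluoromethyl member, a hydroxymethyl group in the hydroxymethyl member. C8 is a reacting atom, so the group sits directly on an atom whose bonds change. Each product is again an open chain, with C9 now a saturated carbon holding the former H8, one other hydrogen and the vinyl group, and with the varied group on C8, now a doubly bonded carbon.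

A gap is called only where it is larger than 1.0 kcal/mol; both kinds of energy rest on the geometries computed at B3LYP-D3(BJ)/def2-SVP, and the harmonic frequencies are computed there too; either member's barrier starts from the reactant at its lowest located minimum; the numbers compared are barriers at B3LYP-D3(BJ)/def2-SVP in the gas phase; to get the zero-point-corrected energy, the harmonic vibrations' zero-point energy is added to the electronic energy.

The barriers in electronic energy are 40.3 kcal/mol for the trifluoromethyl member and 43.0 kcal/mol for the hydroxymethyl member: the trifluoromethyl member has the lower barrier, by 2.7 kcal/mol.

In the zero-point-corrected energy the barrier is 36.8 kcal/mol for the trifluoromethyl member and 39.1 kcal/mol for the hydroxymethyl member; between the two lies a gap of 2.3 kcal/mol, the trifluoromethyl member being the lower.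

With the change of the kind of energy the trifluoromethyl member's barrier moves by -3.5 kcal/mol and the hydroxymethyl member's by -3.9 kcal/mol; with its sign, as the hydroxymethyl member's barrier less the trifluoromethyl member's, the gap reads +2.7 kcal/mol and then +2.3 kcal/mol: a move of 0.4 kcal/mol.

Across 146 counted pairs of 105 reactions in this class, barriers move by 3.0 kcal/mol in the median, gaps by 0.1 kcal/mol, each taken without its sign; in eight of ten pairs the gap moves by 0.2 kcal/mol at most; among the 58 pairs with a called gap in electronic energy the order is the same in the zero-point-corrected energy for 56, the other way round for none and too close to call for 2; this pair is one of those counted.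

With a further pair of the class in view, the gap in the zero-point-corrected energy is usually found within 0.2 kcal/mol of the gap in electronic energy; a barrier by itself moves by 3.0 kcal/mol in the median, at least twice as far as a gap (0.1 kcal/mol); these numbers leave aside how near the harmonic treatment comes to the truth.

With 0.4 kcal/mol, the move of this pair's gap lies beyond the allowance of 0.2 kcal/mol; and the order stands: the lower barrier is the trifluoromethyl member's in electronic energy and in the zero-point-corrected energy.

How often such an estimate holds was counted on some computed cases of the class; for further cases it may hold less often.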